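Note to self: read the substituents off the drawing. The alkene `C[C:1](C)=[CH:2]c1cccnc1` has two methyl groups on C1 and no hydrogen there, while C2 carries one hydrogen and a pyridine ring, joined through a ring carbon that has one further carbon between it and the ring nitrogen. The partner `[CH2:3]=[S+:9][O-:6]` has two hydrogens on its methylene carbon C3, which is double-bonded to S9. S9 carries the formal positive charge, and O6, singly bonded to S9, carries the formal negative charge. The whole step as drawn: `[CH2:3]=[S+:9][O-:6].C[C:1](C)=[CH:2]c1cccnc1>>C[C:1]1(C)[CH2:3][S:9][O:6][C@H:2]1c1cccnc1`. The step drawn here, read from left to right, is a 1,3-dipolar cycloaddition of a sulfine (a thiocarbonyl oxide) to an alkene.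

Two bonds form, and they tie the two ends of the unit C3, S9, O6 to the two alkene carbons. The new C3-C1 bond links the methylene carbon to the carbon with the two methyl groups. The new O6-C2 bond links the oxygen to the carbon with the pyridine ring. C3-S9 drops to a single bond, and C1-C2 drops to a single bond. The methyl groups and the pyridine ring keep all their bonds as drawn. At the saddle point the reacting atoms C1, C2, C3, S9 and O6 form a ring of five atoms, and the transition state is endo.

The product `C[C:1]1(C)[CH2:3][S:9][O:6][C@H:2]1c1cccnc1` holds a new saturated ring of five atoms with sulfur and oxygen as neighbours in it. S9 and O6 now bear no formal charge, C3 is a ring methylene between C1 and S9, and C2, now bearing O6, is drawn as a stereocentre.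

The geometries come from B3LYP-D3(BJ)/def2-SVP; the barriers, electronic energies in the gas phase, count from the separated molecules. -10.4 kcal/mol: by so much this step's barrier moves from B3LYP/def2-SVP, 20.9 kcal/mol, to B3LYP-D3(BJ)/def2-SVP, 10.5 kcal/mol. That move has a median of -10.3 kcal/mol in its class (423 steps computed alike) and runs from -12.4 kcal/mol to -8.1 kcal/mol in eight of ten: this step lies inside that span. Add the class's median to a barrier at B3LYP/def2-SVP: in eight of ten or more of these steps the sum lay within 2.2 kcal/mol of the barrier at B3LYP-D3(BJ)/def2-SVP; on a next step of the class allow for as much. Tried on this step: 10.6 kcal/mol expected, 10.5 kcal/mol found at B3LYP-D3(BJ)/def2-SVP: off by 0.1 kcal/mol, inside the allowance. The def2-SVP basis is too small for the bonds of oxidised sulfur. This step's barrier is better taken from ωB97M-V/def2-TZVP, which on the same geometries gives 22.5 kcal/mol.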